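`C[C:4]1=[N+:8]([O-:6])CCC1.COC(=O)OC[C:1]#[CH:7]`

I start with the ring of five atoms in which the bonds change: C4, N8, O6, C7 and C1. The methoxycarbonyloxy member is drawn as `C[C:4]1=[N+:8]([O-:6])CCC1.COC(=O)OC[C:1]#[CH:7]>>COC(=O)OC[C:1]1=[CH:7][O:6][N:8]2CCC[C@:4]21C`. The ethoxy member is drawn as `C[C:4]1=[N+:8]([O-:6])CCC1.CCOC[C:1]#[CH:7]>>CCOC[C:1]1=[CH:7][O:6][N:8]2CCC[C@:4]21C`. C4 and N8 belong to the cyclic molecule, with a methyl group on C4 and the oxygen O6 on N8. C1 and C7 are the two carbons of the alkyne. Two bonds form: C4-C1 and O6-C7. C4-N8 drops to a single bond. C1-C7 is drawn triple on the left and double on the right.

Now the one change. C1 carries a methylene carbon, and that methylene carbon carries the varied group through an oxygen. In one member this group is methoxycarbonyloxy, in the other ethoxy. It stands on no atom that gains or loses a bond, but on a neighbour of one. The methylene carbon sits between it and C1. I have my questions. What does this swap do to the barrier? What happens to the ring of reacting atoms at the saddle point?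

I fix the convention before I take any energy. Energies are given in electronic energy at ωB97M-V/def2-TZVP//B3LYP-D3(BJ)/def2-SVP in the gas phase and a barrier is counted from the separated molecules, unless something else is named. I go to the barrier now. In the calculation, going from the methoxycarbonyloxy member to the ethoxy member raises the barrier in electronic energy above the separated molecules at ωB97M-V/def2-TZVP//B3LYP-D3(BJ)/def2-SVP in the gas phase by 3.0 kcal/mol, from 10.7 kcal/mol to 13.7 kcal/mol.

Next, each transition state. C1 carries the chain with the varied group. The bond to ask about now is C4-C1. How long is it in each member? C4-C1 at the transition state of the methoxycarbonyloxy member, 2.29 Å, is longer than that bond at the transition state of the ethoxy member, 2.25 Å.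

Then I turn to the other new bond, O6-C7, and to how far the bonds have come. By bond order is meant the Wiberg bond order in the IAO basis, at B3LYP-D3(BJ)/def2-SVP. The two members are about the same in the O6-C7 distance, the mean share of their change in bond order that the two forming bonds have made and the synchronicity, all at the transition state.

How evenly do the two new bonds grow within each member? I take the methoxycarbonyloxy member and then the ethoxy member. At the transition state of the methoxycarbonyloxy member, O6-C7 and C4-C1 are about equally far along. At the transition state of the ethoxy member, O6-C7 and C4-C1 are about equally far along.

Where on the path does the saddle point stand? The transition state is early in both members.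

Where does the step end? Both drawn products hold a new five-membered ring, with C1 and C7 joined by a double bond. The reaction energy in electronic energy between the separate, relaxed molecules of the two sides at ωB97M-V/def2-TZVP//B3LYP-D3(BJ)/def2-SVP in the gas phase for the ethoxy member, -48.7 kcal/mol, is higher than that for the methoxycarbonyloxy member, -50.6 kcal/mol.

One more comparison of the two barriers remains, and I put it beside the one I already have. The barrier in electronic energy above the separated molecules at B3LYP-D3(BJ)/def2-SVP in the gas phase for the methoxycarbonyloxy member, 5.6 kcal/mol, is lower than that for the ethoxy member, 9.1 kcal/mol.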